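`N#C/[CH:9]=[CH:3]/[CH:1]=[CH2:5].CC(C)[CH:2]=[O:7]`

C5-C2 forms and C9-O7 forms: those are the two new bonds of this step. No bond on the list breaks outright; the rest is a shift of bond order. C2-O7 drops to a single bond. C5-C1 drops to a single bond, and so does C3-C9. C1-C3 rises to a double bond. Written out with labels, the whole change is `N#C/[CH:9]=[CH:3]/[CH:1]=[CH2:5].CC(C)[CH:2]=[O:7]>>CC(C)[C@H:2]1[CH2:5][CH:1]=[CH:3][C@@H:9](C#N)[O:7]1`.

The four-carbon partner is the diene `C=C/C=C/C#N`, labelled `N#C/[CH:9]=[CH:3]/[CH:1]=[CH2:5]`. Reading along the chain: C5 is the methylene end, double-bonded to C1; C1 is joined to C3; C3 is double-bonded to C9. C9 is the other end of the diene, and it carries the cyano group, so that group sits directly on a reacting atom. C5 has two hydrogens and no substituent.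

The other partner is the aldehyde `CC(C)C=O`, labelled `CC(C)[CH:2]=[O:7]`, which is isobutyraldehyde. C2 is the carbonyl carbon and O7 its oxygen. C2 bears one hydrogen and an isopropyl group, so this substituent also sits directly on a reacting atom.

The product is `CC(C)[C@H]1CC=C[C@@H](C#N)O1`, labelled `CC(C)[C@H:2]1[CH2:5][CH:1]=[CH:3][C@@H:9](C#N)[O:7]1`. It contains a six-membered ring of five carbons and one oxygen. Going round the ring: O7, C2, C5, C1, C3, C9, and back to O7. The isopropyl group ends up on C2, and the cyano group ends up on C9, so O7 stands between the two substituted ring carbons. C5 is now the ring methylene, between C2 and C1. C2 and C9 each keep one hydrogen, and the product is drawn with a defined configuration at both. At the transition state the reacting atoms form a ring of six atoms, and the approach is endo.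

This reaction's class has a card, which rests on 33 reactions of our own computing; each is, as drawn, a hetero-Diels-Alder reaction of a diene with a heterodienophile, and has a path that joins its two ends; all of them are computed here along the path that takes the endo approach, and pair butadiene or a 1-substituted open-chain diene with an aliphatic aldehyde. Energies are electronic energies at ωB97M-V/def2-TZVP//B3LYP-D3(BJ)/def2-SVP in the gas phase; a barrier counts from the separated molecules. From 22.6 kcal/mol to 29.4 kcal/mol run the middle eight tenths of the card's barriers; the median of all is 26.2 kcal/mol. The card's test on itself: each member is left out in turn and given the median of the others; the mean absolute error is 2.4 kcal/mol, and 55% of the estimates lie within two kcal/mol. The card's estimate for this reaction, made without it, comes to 26.1 kcal/mol. The barrier from the calculation itself is 28.7 kcal/mol. Among the card's barriers this one lies inside the span that holds eight of ten. The estimate missed by 2.6 kcal/mol, too low; that is about as large as the card's mean error of 2.4 kcal/mol. At the saddle point, for C5-C2 the card's middle eight tenths run from 1.99 Å to 2.15 Å, the card's estimate is 2.06 Å, the calculated length 1.96 Å; for C9-O7 the card's middle eight tenths run from 1.87 Å to 2.05 Å, the card's estimate is 1.97 Å, the calculated length 2.06 Å. The saddle point is central, judged by how far the bond changes have come.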